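`Fc1cc(F)c[c:4]([CH-:9][O:7][CH2:5][CH:1]=[CH2:8])c1`

Start with what sits on the carbon that carries the negative charge. C9 holds one hydrogen and stands between an aryl ring, joined through C4, and the ether oxygen O7. That ring has two fluorine atoms, each meta to C4. On the other side of O7 comes an allyl chain: the methylene carbon C5, then C1, then the terminal carbon C8, with the double bond between C1 and C8.

The step as drawn is `Fc1cc(F)c[c:4]([CH-:9][O:7][CH2:5][CH:1]=[CH2:8])c1>>Fc1cc(F)c[c:4]([C@H:9]([CH2:8][CH:1]=[CH2:5])[O-:7])c1`. The step drawn here, read from left to right, is a [2,3]-Wittig rearrangement. Reading the two sides against each other, C8-C9 forms and C5-O7 breaks. C1-C5 rises to a double bond and C8-C1 drops to a single bond. In the product the negative charge stands on O7, the chain hangs on C9 through C8, and C5 is the new terminal methylene.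

A few things stay open. How high is the barrier to this move of the chain from oxygen to carbon? How far does that number differ from one level of theory to another? And what does the whole step come to at each level? A barrier quoted for this step is always a barrier at some level.

The saddle point and the minima on both sides were optimised at B3LYP-D3(BJ)/def2-SVP. Every other level here is a single point on those geometries. Unless something else is named, an energy here is an electronic energy at B3LYP-D3(BJ)/def2-SVP in the gas phase and a barrier is counted from the reactant at its lowest located minimum.

What does each single point do to the barrier? Take the levels in turn, with the pair that shares a name at the end. First, with B3LYP-D3(BJ)/def2-SVP as the reference, PBE0-D3(BJ)/def2-SVP//B3LYP-D3(BJ)/def2-SVP gives a barrier, counted from the reactant at its lowest located minimum, that is 2.2 kcal/mol higher, in electronic energy in the gas phase. Next, with B3LYP-D3(BJ)/def2-SVP as the reference, M06-2X/6-31G(d)//B3LYP-D3(BJ)/def2-SVP gives a barrier, counted from the reactant at its lowest located minimum, that is 5.9 kcal/mol higher, in electronic energy in the gas phase. Then, with B3LYP-D3(BJ)/def2-SVP as the reference, ωB97X-D/def2-SVP//B3LYP-D3(BJ)/def2-SVP gives a barrier, counted from the reactant at its lowest located minimum, that is 6.1 kcal/mol higher, in electronic energy in the gas phase. Last, with B3LYP-D3(BJ)/def2-SVP as the reference, ωB97X-D/6-311+G(d,p)//B3LYP-D3(BJ)/def2-SVP gives a barrier, counted from the reactant at its lowest located minimum, that is 4.9 kcal/mol higher, in electronic energy in the gas phase.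

Now the barriers themselves, in the same order, headed by the level of the geometry. That level gives a barrier of 6.7 kcal/mol at B3LYP-D3(BJ)/def2-SVP in the gas phase, in electronic energy, above the reactant at its lowest located minimum. The first single point comes to a barrier of 8.9 kcal/mol at PBE0-D3(BJ)/def2-SVP//B3LYP-D3(BJ)/def2-SVP in the gas phase, in electronic energy, above the reactant at its lowest located minimum. Next stands a barrier of 12.6 kcal/mol at M06-2X/6-31G(d)//B3LYP-D3(BJ)/def2-SVP in the gas phase, in electronic energy, above the reactant at its lowest located minimum. The calculation then has a barrier of 12.8 kcal/mol at ωB97X-D/def2-SVP//B3LYP-D3(BJ)/def2-SVP in the gas phase, in electronic energy, above the reactant at its lowest located minimum. The final entry is a barrier of 11.6 kcal/mol at ωB97X-D/6-311+G(d,p)//B3LYP-D3(BJ)/def2-SVP in the gas phase, in electronic energy, above the reactant at its lowest located minimum.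

That leaves the whole step, from the carbanion on the left to the alkoxide on the right, again in the same order. The level of the geometry gives a reaction energy of -15.9 kcal/mol at B3LYP-D3(BJ)/def2-SVP in the gas phase, in electronic energy, between the reactant and the product, each at its lowest located minimum. The first single point comes to a reaction energy of -16.5 kcal/mol at PBE0-D3(BJ)/def2-SVP//B3LYP-D3(BJ)/def2-SVP in the gas phase, in electronic energy, between the reactant and the product, each at its lowest located minimum. Next stands a reaction energy of -16.3 kcal/mol at M06-2X/6-31G(d)//B3LYP-D3(BJ)/def2-SVP in the gas phase, in electronic energy, between the reactant and the product, each at its lowest located minimum. The calculation then has a reaction energy of -17.0 kcal/mol at ωB97X-D/def2-SVP//B3LYP-D3(BJ)/def2-SVP in the gas phase, in electronic energy, between the reactant and the product, each at its lowest located minimum. The final entry is a reaction energy of -20.9 kcal/mol at ωB97X-D/6-311+G(d,p)//B3LYP-D3(BJ)/def2-SVP in the gas phase, in electronic energy, between the reactant and the product, each at its lowest located minimum.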